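Groups at the reacting atoms, read off the drawing `[CH:7]#[N+:4][CH2-:3].CC(C)(C)OC[C:2]#[CH:1]>>CC(C)(C)OC[C:2]1=[CH:1][CH2:3][N:4]=[CH:7]1`: on the alkyne, C2 carries a methylene whose oxygen holds a tert-butyl group, and C1, the terminal carbon, carries one hydrogen. The other molecule, `[CH:7]#[N+:4][CH2-:3]`, is a three-atom chain with N4 between C7 and C3. C7 carries one hydrogen and is triple-bonded to N4, which has a formal plus charge; C3 is a methylene with a formal minus charge, single-bonded to N4. Both carbon ends of the ylide bear hydrogen alone, and the ether oxygen stands one carbon away from C2. As drawn, from left to right, this step is a 1,3-dipolar cycloaddition of a nitrile ylide to an alkyne. Two bonds form, each from a carbon end of the ylide to an alkyne carbon: C7-C2 forms at the carbon with the side chain, and C3-C1 forms at the terminal carbon. C2-C1, drawn triple in the alkyne, is drawn double in the product. The ylide's carbon-nitrogen triple bond appears there as a carbon-nitrogen double bond, and both formal charges are gone. New in the product is a five-membered ring of one nitrogen and four carbons. In it C7 bears its hydrogen and a bond to C2, C2 the tert-butoxymethyl side chain, C1 its hydrogen, and C3 two hydrogens and a bond to C1. In this class two molecules meet at the saddle point; its barriers here are measured from the separated molecules, at B3LYP-D3(BJ)/def2-SVP, on that level's own geometries and harmonic frequencies, each gas ideal at 1 atm, 298.15 K. The Gibbs free energy of activation is the electronic barrier plus the changes in zero-point energy and thermal enthalpy, plus the entropy term, which is minus the temperature times the change in entropy. For this step the calculation gives 4.9 kcal/mol in electronic energy and 17.5 kcal/mol in free energy: its correction is +12.6 kcal/mol. Taken alone the entropy term amounts to +12.0 kcal/mol; joining two freely moving molecules into one unit at the saddle point trades translation and rotation for vibration. Four in five of 167 counted steps of the class show a correction from +11.6 kcal/mol to +13.7 kcal/mol, median +12.6 kcal/mol; this step's correction lies inside that range. The rule to carry over: electronic barrier plus 12.6 kcal/mol gives the barrier in free energy, within 1.1 kcal/mol for at least four in five counted steps. Checked on this step itself: 17.5 kcal/mol from the rule, 17.5 kcal/mol from the calculation, a distance of 0.0 kcal/mol, inside the margin.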